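Start with the groups in the reaction as drawn: `C[Si](C)(C)[C:2]1=[CH:8][C@@:7]2(C)[N:9]=[N:6][C@@H:11]1[N:5]=[N:4]2>>C[Si](C)(C)[c:2]1[cH:11][n:6][n:9][c:7](C)[cH:8]1.[N:5]#[N:4]`. You see a methyl group on C7 and a hydrogen on C11, and the trimethylsilyl group stands on C2, right next to C11. As drawn, from left to right, this step is a retro-Diels-Alder loss of dinitrogen from the bicyclic adduct of an azine and an alkyne.

What does the reactant look like? C7 and C11 are the two bridgeheads, and three bridges of two atoms run between them: one through C8 and C2, one through N9 and N6, one through N4 and N5. Each bridge holds one double bond, and any two bridges with the bridgeheads make a six-membered ring.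

Which bonds must break? You need C7-N4 and N5-C11 to go, the two bonds that tie the N4 and N5 bridge to the bridgeheads. What leaves? N4 and N5 depart as dinitrogen, joined by a triple bond. And what is new in the other product? You now have one ring of four carbons and two adjacent nitrogens, in which C7 and C11 are each bonded to three atoms.

Barriers from the reactant at its lowest located minimum, in electronic energy, in the gas phase, on geometries optimised at B3LYP-D3(BJ)/def2-SVP. From B3LYP-D3(BJ)/def2-SVP to B3LYP-D3(BJ)/def2-TZVP this step's barrier goes from 1.3 kcal/mol to 0.9 kcal/mol: by -0.4 kcal/mol. The moves of 54 steps computed alike in its class have the median -0.5 kcal/mol; the middle eight tenths reach from -0.6 kcal/mol to -0.4 kcal/mol: this step lies at the upper edge of that span. What carries over to a next step computed alike is the barrier at B3LYP-D3(BJ)/def2-SVP plus the class's median, with an allowance of 0.1 kcal/mol, as an estimate of the barrier at B3LYP-D3(BJ)/def2-TZVP: of the steps counted, eight of ten or more bear that out. Two distances for this step: 0.4 kcal/mol between its barriers at B3LYP-D3(BJ)/def2-SVP and at B3LYP-D3(BJ)/def2-TZVP as they stand, 0.1 kcal/mol once the median is added (0.8 kcal/mol): the latter is within the allowance. This step is itself among the 54 steps counted.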